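Start at the reactant end of the path, before any bond has started to change. There is one molecule here, the ketone `O=C1CC(Cl)=C(c2ccc(C(F)(F)F)cc2)C1`, and the whole step as drawn runs `FC(F)(F)c1ccc([C:3]2=[C:7](Cl)[CH2:1][C:4](=[O:5])[CH2:8]2)cc1>>[O+:5]#[C-:4].FC(F)(F)c1ccc([C:3]([C:7](Cl)=[CH2:1])=[CH2:8])cc1`. The step drawn here, read from left to right, is a cheletropic loss of carbon monoxide from a cyclic ketone to a diene.

Take the ketone round its ring. Five carbons make up the ring: going round, they are C3, C7, C1, C4 and C8, and C8 closes back onto C3. C4 is the carbonyl carbon and carries O5. C1 and C8 are the methylene carbons on either side of it. Each of them has two hydrogens and two ring bonds. C3 and C7 are the two ends of the ring's carbon-carbon double bond. C7 carries the chlorine. C3 carries the aryl group, a benzene ring with the trifluoromethyl group in the para position. C4 has no substituent of its own beyond O5 and its two methylene neighbours. The chlorine and the aryl group therefore stand on neither of the carbons that part from C4 but on the atoms next to them: C7 is joined to C1, and C3 is joined to C8.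

Now the changes, read from the two sides of the arrow. C4 departs with O5 as carbon monoxide, `[C-:4]#[O+:5]`. Two bonds break for that: C1-C4 and C8-C4. The bond C4-O5 rises from the double bond of the ketone to the triple bond of carbon monoxide. C1-C7 rises to a double bond, and C3-C8 rises to a double bond. C7-C3 drops to a single bond. No bond forms between atoms that were apart in the ketone: each bond that gains order joins two atoms already bonded. The ring is gone at the product end. What remains is the open chain C1, C7, C3, C8, the diene `[CH2:1]=[C:7](Cl)[C:3](=[CH2:8])c1ccc(C(F)(F)F)cc1`, with a methylene end on each side. The chlorine stays on C7 and the aryl group stays on C3, and these two carbons are the inner pair of the diene. The two breaking bonds are alike in kind, each joining the carbonyl carbon to a methylene carbon. They differ in the neighbour: C1 stands next to the chlorine-bearing C7, and C8 stands next to the aryl-bearing C3.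

Counted from the minimum at the reactant end of the path, the energies are electronic, at B3LYP-D3(BJ)/def2-SVP in the gas phase; how far a bond has come is measured by the share made of its change in Wiberg bond order from end to end of the path. 56.9 kcal/mol up to the saddle point, +30.0 kcal/mol from end to end of the path. The saddle point has C1-C4 at 2.15 Å (bond order 0.39) and C8-C4 at 2.10 Å (bond order 0.42). At the saddle point the two breaking bonds have come 58% of their way on the mean; its class, 333 steps computed alike, has a median of 58%, with eight of ten from 56% to 60%: this step lies inside that span. Up to a reaction energy of +28.4 kcal/mol, their median, these steps make up the less uphill half, with saddle points at a median of 57%; the other half at 58%: within a point of each other: in this class the two halves do not part; this step is of the more uphill half. Three classes computed alike, in the order of their median reaction energies, each with that median and with the median of how far the bonds have come at its saddle points: 205 steps of the kind a 1,3-dipolar cycloaddition of a nitrile sulfide to an alkyne: -75.4 kcal/mol, 18%; 299 steps of the kind a 1,3-dipolar cycloaddition of a sulfine (a thiocarbonyl oxide) to an alkene: -30.6 kcal/mol, 37%; this step's own class, 333 steps: +28.4 kcal/mol, 58%. Within 2 points of the median of this step's class: there lie eight of ten or more of its steps, and so much a next step of the class has to allow for. This step's reaction energy is better taken from ωB97M-V/def2-TZVP, which on the same geometries gives +24.2 kcal/mol. At ωB97M-V/def2-TZVP the median reaction energy for this step's class would be about +24 kcal/mol in place of +28.4 kcal/mol. At ωB97M-V/def2-TZVP the median reaction energy for the 1,3-dipolar cycloaddition of a nitrile sulfide to an alkyne would be about -83 kcal/mol in place of -75.4 kcal/mol. At ωB97M-V/def2-TZVP the median reaction energy for the 1,3-dipolar cycloaddition of a sulfine to an alkene would be about -27 kcal/mol in place of -30.6 kcal/mol.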